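Start with what you can read off the drawing, all of you: `C[C:3](/[CH:5]=[C:8](/c1ccoc1)[CH:7]=[CH2:9])=[C:1]=O>>C[C:3]1=[CH:5][C:8](c2ccoc2)=[CH:7][CH2:9][C:1]1=O`. Take the atoms one at a time. C1 is the ketene carbon: it carries the oxygen and is double-bonded to C3, and C3 in turn carries a methyl group. C9 is a methylene end, double-bonded to C7. Between these two ends runs the rest of the chain: C3 is joined to C5, C5 is double-bonded to C8, and C8 is joined to C7. C8 also bears the furan ring, attached through the third position of that ring. Read the chain in this order: C1, C3, C5, C8, C7, C9.

Now compare the two sides of the drawing. C1-C9 forms, and this new bond closes the ring. C3-C5 rises to a double bond. C8-C7 rises to a double bond. C1-C3 drops to a single bond, C5-C8 drops to a single bond, and C7-C9 drops to a single bond. The product carries a six-membered ring. In it the oxygen stays on C1, the methyl group stays on C3, the furan ring stays on C8, and C9 is a ring methylene.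

The step drawn here, read from left to right, is a six-electron ring closure of a dienylketene to a cyclohexa-2,4-dienone.

So much for the drawing; two conventions come next, and then the path. The level is B3LYP-D3(BJ)/def2-SVP in the gas phase and the energies are given in electronic energy, unless something else is named; a barrier is counted from the minimum at the reactant end of the path. The bond orders are of Wiberg's kind, in the IAO basis.

Follow the path from the reactant end. Where does the transition state lie? The transition state comes at 38% of the stretch of the path in which the bonds change.

Now look at C1-C9, the bond that closes the ring. 38% into the stretch of the path in which the bonds change, the electronic energy at B3LYP-D3(BJ)/def2-SVP in the gas phase stands at 6.5 kcal/mol above the minimum at the reactant end of the path; C1-C9 is 2.23 Å long (bond order 0.26).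

How far has the bond change come at the transition state? Judged by how far the bond change has come at the transition state, 26% (under 40% early, over 60% late), the transition state is early; the per cent of the stretch says where it lies on the way, which is another measure.

How high is the climb? The climb comes to a barrier of 6.5 kcal/mol in electronic energy above the minimum at the reactant end of the path at B3LYP-D3(BJ)/def2-SVP in the gas phase. Beside it stands a barrier of 10.1 kcal/mol in electronic energy above the minimum at the reactant end of the path at ωB97M-V/def2-TZVP//B3LYP-D3(BJ)/def2-SVP in the gas phase.

Beyond the barrier, look again at C1-C9. 94% into the stretch of the path in which the bonds change, the electronic energy at B3LYP-D3(BJ)/def2-SVP in the gas phase stands at 21.3 kcal/mol below the minimum at the reactant end of the path; C1-C9 is 1.65 Å long (bond order 0.90). The point at 94% of that stretch is not the path's end: its energy stands 11.5 kcal/mol above the minimum at the product end of the path. The step has a reaction energy in electronic energy between the minima at the two ends of the path at B3LYP-D3(BJ)/def2-SVP in the gas phase that comes to -32.8 kcal/mol.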